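Which bonds have to be made and broken in `CC(=O)[C:7]#[N+:6][S-:4].C[C:2](C)=[CH:5]CC#N>>CC(=O)[C:7]1=[N:6][S:4][C@H:5](CC#N)[C:2]1(C)C`, and what does each reacting atom carry?

Two bonds have to be made, C7-C2 and S4-C5, while C7-N6 drops to a double bond and C2-C5 drops to a single bond. The step drawn here, read from left to right, is a 1,3-dipolar cycloaddition of a nitrile sulfide to an alkene.

Take the left-hand molecule, `CC(=O)[C:7]#[N+:6][S-:4]`, the nitrile sulfide. Its three-atom chain runs C7, N6, S4. C7 is joined to N6 by a triple bond, N6 carries a formal positive charge, and S4, the terminal atom, carries a formal negative charge. Beyond the chain, C7 bears an acetyl group, whose carbonyl carbon stands directly on C7.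

The alkene is `C[C:2](C)=[CH:5]CC#N`. Its double bond lies between C2 and C5. C2 bears two methyl groups and no hydrogen. C5 bears one hydrogen and a cyanomethyl group, a methylene carbon that carries the cyano group. The cyano group and the acetyl group stand outside the labelled atoms and keep their bonds as drawn.

The pairing as drawn is end to end: C7, the carbon end of the chain, meets C2, the carbon with the two methyl groups, and S4, the sulfur end, meets C5, the carbon with the hydrogen.

In the product `CC(=O)[C:7]1=[N:6][S:4][C@H:5](CC#N)[C:2]1(C)C` a five-membered ring stands, made of C7, N6, S4, C5 and C2, with the formal charges gone. C7 now carries the acetyl group and a double bond to N6, C2 is a quaternary carbon with its two methyl groups, and C5 is a stereocentre with its hydrogen, its cyanomethyl group and the new bond to S4.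

The geometries come from B3LYP-D3(BJ)/def2-SVP; the barriers, electronic energies in the gas phase, count from the separated molecules. -13.7 kcal/mol: by so much this step's barrier moves from B3LYP/def2-SVP, 16.5 kcal/mol, to B3LYP-D3(BJ)/def2-SVP, 2.8 kcal/mol. In its class, 453 steps computed alike, the same change comes to -9.6 kcal/mol in the median and to between -11.5 kcal/mol and -7.5 kcal/mol in eight of ten: this step lies under the lower end of that span. Add the class's median to a barrier at B3LYP/def2-SVP: in eight of ten or more of these steps the sum lay within 2.1 kcal/mol of the barrier at B3LYP-D3(BJ)/def2-SVP; on a next step of the class allow for as much. Tried on this step: 6.9 kcal/mol expected, 2.8 kcal/mol found at B3LYP-D3(BJ)/def2-SVP: off by 4.1 kcal/mol, outside the allowance.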